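`COC(=O)[C:6]#[N+:8][S-:7].CN(c1ccccc1)[C:5]#[N:2]`

Two bonds form in this reaction, C6-N2 and S7-C5, and two others, C6-N8 and N2-C5, are drawn as triple bonds on the left and as ring bonds on the right: `COC(=O)[C:6]#[N+:8][S-:7].CN(c1ccccc1)[C:5]#[N:2]>>COC(=O)[c:6]1[n:8][s:7][c:5](N(C)c2ccccc2)[n:2]1`. As drawn, from left to right, this step is a 1,3-dipolar cycloaddition of a nitrile sulfide to a cyano group. The nitrile sulfide is `COC(=O)[C:6]#[N+:8][S-:7]`. Its three reacting atoms make a chain: C6 is triple-bonded to N8, and N8 is singly bonded to S7. N8 carries a formal positive charge, and S7, at the end of the chain, carries a formal negative charge. At the other end, C6 bears the methyl ester group through the carbonyl carbon of the ester. The partner is `CN([C:5]#[N:2])c1ccccc1`. Its cyano group is the pair C5 and N2. C5 is bonded to an amine nitrogen that carries a methyl group and a phenyl group, while N2 is the bare end of the cyano group, bonded to C5 alone. The labels pair the ends crosswise: the ester-bearing carbon C6 meets the bare nitrogen N2, and the sulfur S7 meets the carbon C5. New in the product is a five-membered ring made of C6, N8, S7, C5 and N2. In it, C6 bears the ester group between N8 and N2, C5 bears the amine nitrogen between S7 and N2, and S7 is bonded to both N8 and C5. The formal charges of the nitrile sulfide are gone. The two barriers told here count from the separated molecules; in this class two molecules meet at the saddle point; all at B3LYP-D3(BJ)/def2-SVP, geometries and harmonic frequencies too, as ideal gases at 298.15 K and 1 atm each. Three terms lead from the electronic barrier to the free energy of activation: zero-point energy, thermal enthalpy, and minus the temperature times the entropy, each as a change. This step has an electronic barrier of 4.8 kcal/mol; in free energy it stands at 17.2 kcal/mol: a correction of +12.4 kcal/mol. By itself the entropy term is +12.1 kcal/mol: two molecules that moved freely are one unit at the saddle point, and that motion is now vibration. Four in five corrections among 38 counted steps of this class fall between +11.8 kcal/mol and +13.9 kcal/mol; the median is +12.7 kcal/mol; the step told here lies inside that range. On a further step of the class add 12.7 kcal/mol to the electronic barrier and keep a margin of 1.2 kcal/mol: that held in at least four of five counted steps. Here: 4.8 kcal/mol plus 12.7 kcal/mol makes 17.5 kcal/mol, against 17.2 kcal/mol computed: 0.3 kcal/mol apart, inside the margin.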